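The reactant side as drawn is one molecule, a five-membered ring ether with one ring double bond, an ethynyl group on one alkene carbon and a methylene group between that carbon and the ring oxygen: `C#CC1=CC[O:5][CH2:6]1>>C#CC1=CC[O+:5]=[C-:6]1.[H][H]`. Both hydrogens leave the same methylene carbon: C6-H6a breaks, C6-H6b breaks, and H6a-H6b forms, which gives dihydrogen and a ring with a formal carbanion next to a formal oxonium oxygen. In the calculation, the product end of the path is one complex in which the product molecules lie side by side.

Atom by atom, the IAO charge, at B3LYP-D3(BJ)/def2-SVP, in e at the reactant end of the path, then at the transition state, then at the product end: O5 -0.39, -0.27, -0.21; C6 -0.03, 0.00, -0.03; H6a 0.13, 0.14, 0.01; H6b 0.13, -0.10, -0.03. H6b is one of the two hydrogens on the methylene carbon C6, and on the way to the transition state H6b has become more negative by 0.23 e: the largest such shift among the named atoms. O5 is the ring oxygen, bonded directly to C6 on one side and to the other ring methylene group on the other; the largest shift toward positive charge among the named atoms on the way to the transition state is O5's: 0.12 e.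

The Wiberg bond orders (IAO basis, at B3LYP-D3(BJ)/def2-SVP) of the bonds that change, again at the reactant end of the path, the transition state and the product end: H6a-H6b 0.00, 0.37, 0.98; C6-H6a 0.93, 0.58, 0.02; C6-H6b 0.93, 0.42, 0.02; O5-C6 0.97, 1.24, 1.44. The two hydrogens of C6 are drawn alike in the reactant, and for their bonds the computed picture is that among the bonds that form or break the one furthest along at the transition state is C6-H6b, which breaks, at 56% of its change in bond order; the one least far along is H6a-H6b, which forms, at 38%. The transition state has a single imaginary frequency of 942i cm-1; of the stretching of the three forming and breaking bonds in that mode H6a-H6b makes up the largest share, 43%. Added up over the changing bonds that end at one atom, the Wiberg orders at the reactant end of the path, at the transition state and at the product end come to: H6b (H6a-H6b and C6-H6b): 0.93, 0.79, 1.00, lowest at the transition state. For the departure of H6a and H6b from C6 the calculation gives a barrier in electronic energy above the minimum at the reactant end of the path at ωB97M-V/def2-TZVP//B3LYP-D3(BJ)/def2-SVP in the gas phase that comes to 87.0 kcal/mol.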